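The bonds to be made and broken can be read off the reaction as drawn: `CO[c:4]1o[cH:7][cH:5][cH:2]1.O=C[CH:9]=[CH2:8]>>CO[C@:4]12O[C@H:7]([CH:5]=[CH:2]1)[C@@H:9](C=O)[CH2:8]2`. As drawn, from left to right, this step is a Diels-Alder reaction.

The left side holds two molecules. One is a furan, a five-membered ring of four carbons and one oxygen, drawn with the double bonds C4-C2 and C5-C7 and the single bond C2-C5 joining them. A methoxy group sits on C4, and C7 carries a hydrogen. The other molecule is acrolein, whose double bond C8-C9 has a methylene end at C8 and a formyl group on C9.

Two new bonds form, C4-C8 and C7-C9, each joining an end of the furan's carbon chain to an end of the alkene. No bond breaks outright as drawn. C4-C2 drops to a single bond, C5-C7 drops to a single bond, and C8-C9 drops to a single bond, while C2-C5 rises to a double bond.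

The right side holds one molecule, and it is bicyclic: a six-membered carbon ring, spanned by the former furan oxygen as a one-atom bridge between C4 and C7. C4, C7 and C9 are stereocentres in the product as drawn.

Each reaction energy is the difference between the separate, relaxed molecules of the two sides: what the product side has, less what the reactant side has; throughout this class two molecules become one; the level is B3LYP-D3(BJ)/def2-SVP in the gas phase, for geometries and harmonic frequencies too. In electronic energy the reaction energy is -11.4 kcal/mol, with zero-point energy -7.9 kcal/mol: this step's correction comes to +3.5 kcal/mol. The correction is a change in zero-point energy, the energy that every vibration keeps even at absolute zero: two molecules end as one, so free motion has turned into further vibrations, and the product side holds more zero-point energy. Over 22,029 computed steps of every class in which two molecules become one (up to 28 non-hydrogen atoms), around a median of +4.5 kcal/mol, four in five of the corrections lie from +3.4 kcal/mol to +5.6 kcal/mol; so a step of no known class is estimated by its electronic reaction energy plus 4.5 kcal/mol, with 1.1 kcal/mol as the margin. That margin comes from the classes counted, most of them cycloadditions, and holds less often outside them. Narrowed to this class (4,083 counted steps) the median correction is +5.1 kcal/mol and four in five fall between +3.6 kcal/mol and +5.6 kcal/mol; this step lies under that range. On a further step of the class the estimate of the reaction energy with zero-point energy is its electronic reaction energy plus 5.1 kcal/mol, give or take 1.5 kcal/mol (how far that range reaches from its median); the two margins come from how far the corrections scatter; the error of the level itself is in neither. Here the rule by the count of molecules yields -6.9 kcal/mol and the calculation -7.9 kcal/mol: a gap of 1.0 kcal/mol, inside that rule's margin of 1.1 kcal/mol. By the class's median, -11.4 kcal/mol plus 5.1 kcal/mol, the estimate for this step is -6.3 kcal/mol: a gap of 1.6 kcal/mol to the computed -7.9 kcal/mol, outside the class's margin of 1.5 kcal/mol; on this step the rule by the count of molecules is the closer of the two.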